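`[Cu:1]<-1(<-[CH2:5]=[C:3]1(c1c(cccc1)OC(=O)C)Cc1cc(OC)c(cc1)OC)([B:2]1OCCO1)<-[P:4](C)(c1ccccc1)C`

The answer starts from what the step leaves alone: phosphorus P4 stays on Cu1, C3 keeps its acetoxyphenyl ring and its dimethoxybenzyl group, and B2 keeps its ethylene glycol ring. The step runs from a copper alkene complex to an alkylcopper complex: `[Cu:1]<-1(<-[CH2:5]=[C:3]1(c1c(cccc1)OC(=O)C)Cc1cc(OC)c(cc1)OC)([B:2]1OCCO1)<-[P:4](C)(c1ccccc1)C>>[Cu:1]([C@@:3]([CH2:5][B:2]1OCCO1)(c1c(cccc1)OC(C)=O)Cc1cc(OC)c(OC)cc1)<-[P:4](c1ccccc1)(C)C`. Arrows mark atoms through which ligands lend electrons to the metal, and neighbouring carbons with arrows are held side-on as one unit. At the start Cu1 bears dimethylphenylphosphine and a boryl group; beside them lies the alkene C3-C5, with C5 as its terminal methylene. In the end complex Cu1 is bonded to C3, a tertiary carbon, and C5 is a methylene between C3 and B2. In kind, the step is an insertion of an alkene into a copper-boron bond that leaves copper on the inner carbon. As drawn, C5-B2 forms, and Cu1-B2 and Cu1-C5 break. A neural network potential named OrbMol v2 yielded both energies and geometries; OrbMol v2 aims to copy ωB97M-V/def2-TZVPD, and a small network trained at that level on similar steps corrected energies and geometries alike. The direction of addition was set by the drawing and not chosen by the calculation, and the direction with Cu1 on C5 is not covered here, and no other reactive group of the molecule was examined. All three points were computed as singlets.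

The forecaster was given the structures, the type of step, the method and a remark on the start, but no number. The forecaster reasoned that the strongly donating boryl group pushed electron density through copper into the empty antibonding orbital of the alkene, leaving the alkene activated with its unhindered terminal carbon beside boron. It judged that the empty p orbital of boron could accept density from that carbon, making the step a four-centre slide with little reorganisation. It weighed the small boron ring and the compact phosphine, which left room around copper, against a phosphine donating more weakly than a carbene and a crowded tertiary centre forming at C3. It reasoned that turning the aryl ring to keep benzylic conjugation cost energy, that the ortho acetoxy group hindered this motion, and that its carbonyl could give slight relief by leaning towards copper, and it expected a moderate barrier, slightly above that of an unhindered terminal alkene. It judged the step clearly exothermic, as new carbon-boron and copper-carbon sigma bonds replaced a copper-boron bond and the alkene pi bond, with the weak tertiary copper-carbon bond trimming the gain and benzylic stabilisation and carbonyl contact returning some of it. It expected an early saddle point from that exothermicity, with the copper-boron bond stretching only a little.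

The energies come first. The measure is gas-phase electronic energy, from the starting minimum. The path opens with a climb of 18.3 kcal/mol to the saddle point. The path was followed from one starting conformer. For the barrier the forecast came to 12.0 kcal/mol, 6.3 kcal/mol too low. The second minimum sits 18.6 kcal/mol below the first, and the path also carries a return barrier of 36.9 kcal/mol. The guess of -19.0 kcal/mol for the end minus the start turned out 0.4 kcal/mol too low.

The lengths follow. After the step C5-B2 comes to 1.56 Å. The saddle-point length of C5-B2 is left out, as the method fixes it less well. Before the step C3-C5 is 1.38 Å, at the transition state 1.49 Å, after the step 1.55 Å. Cu1-C3 comes to 2.04 Å at the saddle point, against 2.14 Å before the step and 2.01 Å after the step. Cu1-P4 is 2.27 Å before the step, 2.19 Å in the transition state and 2.22 Å after the step. Before the step Cu1-C5 is 2.07 Å, at the saddle point 2.04 Å, after the step 3.00 Å. Cu1-B2 is 2.04 Å before the step and 2.12 Å at the saddle point. For Cu1-B2 at the saddle point the guess, 2.12 Å, equals what was computed.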